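Notes to self, starting from the groups at the reacting atoms, as drawn in `O=C(C(F)(F)F)[C:6]#[N+:1][S-:4].[CH2:3]=[O:8]>>O=C(C(F)(F)F)[C:6]1=[N:1][S:4][CH2:3][O:8]1`: C6 carries a carbonyl group, and the carbon of that carbonyl carries a trifluoromethyl group. The step drawn here, read from left to right, is a 1,3-dipolar cycloaddition of a nitrile sulfide to a carbonyl group. The nitrile sulfide is the molecule on the left, a chain of three atoms: C6 is triple-bonded to N1, and N1 is singly bonded to S4. N1 bears a formal positive charge and S4 a formal negative charge. S4 has nothing else on it, and the carbonyl group is the one substituent on C6. The partner is formaldehyde: C3 bears two hydrogens and a double bond to O8, and nothing else sits on either atom. That makes two carbonyl groups on the left of the arrow, the one on C6 and O8-C3, and as drawn the reaction takes place at O8-C3 alone. The trifluoromethyl group and the carbonyl group on C6 come through unchanged. Two bonds form. C6-O8 joins the carbon end of the chain to the oxygen of formaldehyde, and S4-C3 joins the sulfur end to the formaldehyde carbon. Two bonds stay in place at a reduced order: C6-N1 drops to a double bond, and O8-C3 drops to a single bond. The nitrogen-sulfur link is drawn single on both sides. All atoms of both molecules end up in one product. New in it is a five-membered ring of C6, N1, S4, C3 and O8, drawn with the formal charges gone; C6 now bears O8, and C3 is a methylene group joined to S4 and O8. Counted from the separated molecules: electronic energies, gas phase, geometries from B3LYP-D3(BJ)/def2-SVP throughout. The barrier of this step: 2.0 kcal/mol at B3LYP-D3(BJ)/def2-SVP; 3.9 kcal/mol at ωB97M-V/def2-TZVP; the move, +1.9 kcal/mol. In its class, 35 steps computed alike, the same change comes to +2.9 kcal/mol in the median and to between +2.0 kcal/mol and +3.9 kcal/mol in eight of ten: this step lies under the lower end of that span. For a next step of this class computed alike: add the class's median to the barrier at B3LYP-D3(BJ)/def2-SVP and allow for 1.0 kcal/mol: in eight of ten or more of these steps the sum lay that near the barrier at ωB97M-V/def2-TZVP. For this step too the sum came within the allowance: 4.9 kcal/mol, 1.0 kcal/mol from its barrier at ωB97M-V/def2-TZVP; the allowance is the longer of the span's two sides, so a step beyond the span's nearer end can still lie within the allowance; without the median added the miss is 1.9 kcal/mol; this step is itself among the 35 steps counted.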